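Which bonds have to be made and broken in `C[c:6]1[n:3][n:8][cH:1][n:10][n:9]1.CC[C:7](C)=[CH2:4]>>CC[C@@:7]1(C)[C@:6]2(C)[N:3]=[N:8][C@@H:1]([N:10]=[N:9]2)[CH2:4]1`, and what sits on the atoms that carry them?

As drawn, from left to right, this step is a Diels-Alder reaction of an azine with an alkene.

The bonds to be made are C6-C7 and C1-C4, two new carbon-carbon bonds, and neither molecule has a bond that breaks outright. Everything else on the list is a change of bond order, so let us take the two molecules in turn and see where those changes lie.

The azine `C[c:6]1[n:3][n:8][cH:1][n:10][n:9]1` is a tetrazine, a six-membered ring of four nitrogen atoms and two carbon atoms. Going round the ring, the atoms run C6, N3, N8, C1, N10, N9. The two carbons stand opposite each other, and each lies between two nitrogens. C6 carries a methyl group and C1 carries a hydrogen. The nitrogens lie in two adjacent pairs, N3 with N8 and N9 with N10.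

The alkene `[CH2:4]=[C:7](C)CC` has its double bond between C7 and C4. C4 is a methylene end with two hydrogens. C7 carries a methyl group and an ethyl group and has no hydrogen.

The pairing is therefore this: the ring carbon with the methyl group joins the alkene carbon with the two alkyl groups, and the ring carbon with the hydrogen joins the methylene end.

Within the ring, C6-N3, C6-N9, C1-N8 and C1-N10 each drop to a single bond, and N3-N8 and N9-N10 each rise to a double bond. On the alkene side, C7-C4 drops to a single bond.

The product is bicyclic. C6 and C1 are now its bridgeheads, linked by three two-atom bridges: the two nitrogen-nitrogen double bonds and the saturated C7-C4 unit.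

Counted from the separated molecules; in this class two molecules meet at the saddle point; all at B3LYP-D3(BJ)/def2-SVP, geometries and harmonic frequencies too, as ideal gases at 298.15 K and 1 atm each.

Added here are the changes in zero-point energy and thermal enthalpy and the entropy term, which is minus the temperature times the change in entropy.

The barrier goes from 10.4 kcal/mol in electronic energy to 27.0 kcal/mol in free energy: by +16.6 kcal/mol.

The entropy term alone comes to +15.6 kcal/mol: at the saddle point two molecules move as one unit, and free motion has turned into vibration.

In the 223 reactions counted for this class the median correction is +16.0 kcal/mol, four in five from +15.1 kcal/mol to +17.0 kcal/mol; here it lies inside that range.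

Adding 16.0 kcal/mol to the electronic barrier of each of these reactions gave the one in free energy to within 1.0 kcal/mol in at least four cases in five: the margin to keep.

10.4 kcal/mol plus 16.0 kcal/mol makes 26.4 kcal/mol; computed: 27.0 kcal/mol; the gap, 0.6 kcal/mol, lies inside the margin.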